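`COc1ccccc1[SiH2:3][C:6](C)=[O:9]`

Start with what sits on the reacting atoms. Si3 carries two hydrogens and an aryl ring, and that ring has a methoxy group on the carbon next to the one bonded to silicon. C6 is a carbonyl carbon: it is bonded to Si3, to a methyl group and, by a double bond, to O9. O9 has no other neighbour. So the reactant is an acetyl group attached directly to a silicon atom, with the carbonyl carbon as the link between silicon and oxygen. Here is the whole step as drawn: `COc1ccccc1[SiH2:3][C:6](C)=[O:9]>>COc1ccccc1[SiH2:3][O:9][C:6]C`. As drawn, from left to right, this step is a 1,2-shift of silicon from carbon to oxygen in an acylsilane.

Three atoms carry the change: Si3, C6 and O9. Nothing is added or lost, and no formal charge is drawn on either side, so reactant and product are neutral isomers. Si3-C6 breaks. Si3-O9 forms as the new bond. In the same step, C6-O9 drops to a single bond. The two hydrogens on silicon, the aryl ring with its methoxy group, and the methyl group on C6 have the same attachments on both sides of the arrow, and the methoxy oxygen has no bond on the list of changes. New in the product is a silicon-oxygen link: O9 now bridges Si3 and C6, Si3 keeps four neighbours with O9 in the place of C6, and C6 bears two single bonds, one to the methyl carbon and one to O9.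

Gas phase, electronic energies, barriers from the reactant at its lowest located minimum; the geometries come from B3LYP-D3(BJ)/def2-SVP. +1.2 kcal/mol: by so much this step's barrier moves from B3LYP/def2-SVP, 37.1 kcal/mol, to B3LYP-D3(BJ)/def2-SVP, 38.3 kcal/mol. The class's own record, 41 steps computed alike: a median move of +1.4 kcal/mol, eight of ten from +0.5 kcal/mol to +2.1 kcal/mol: this step lies inside that span. Add the class's median to a barrier at B3LYP/def2-SVP: in eight of ten or more of these steps the sum lay within 0.9 kcal/mol of the barrier at B3LYP-D3(BJ)/def2-SVP; on a next step of the class allow for as much. For this step too the sum came within the allowance: 38.5 kcal/mol, 0.2 kcal/mol from its barrier at B3LYP-D3(BJ)/def2-SVP; with nothing added the two barriers lie 1.2 kcal/mol apart; this step is one of the 41 steps counted.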